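I start with what is drawn. One partner is `[CH:8]#[N+:9][CH2-:2]`. N9 stands in the middle of its chain, C8 at one end carries a single hydrogen, and C2 at the other end carries two hydrogens. The other partner is `CC(C)(C)O/[CH:4]=[CH:6]\C`. C4 carries the oxygen of the tert-butoxy group, C6 carries a methyl group, and the two groups stand cis on the double bond.

Both ends of the chain can reach both ends of the double bond, so I have a fork with two orientations. Path 1 runs `[CH:8]#[N+:9][CH2-:2].CC(C)(C)O/[CH:4]=[CH:6]\C>>CC(C)(C)O[C@H:4]1[CH2:2][N:9]=[CH:8][C@H:6]1C`. Here C8-C6 forms and C2-C4 forms. Path 2 runs `[CH:8]#[N+:9][CH2-:2].CC(C)(C)O/[CH:4]=[CH:6]\C>>CC(C)(C)O[C@@H:4]1[CH:8]=[N:9][CH2:2][C@@H:6]1C`. Here C8-C4 forms and C2-C6 forms. On both branches the double bond between C4 and C6 drops to a single bond, and the triple bond between C8 and N9 drops to a double bond. A five-membered ring with one nitrogen in it closes either way. C4 ends up bonded to C2 in path 1 and to C8 in path 2.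

From the structures alone one would expect a preference. The forecaster reasoned that the oxygen on C4 would push density onto C6 and leave C4 the electron-poor carbon. It reasoned that C2 would be the nucleophilic end of the chain and that C8 would be the electrophilic end, which is probably mistaken, since the nucleophilic end of a simple nitrile ylide is usually the nitrile carbon, here C8. It argued that path 1 should therefore join C6 to C8 and C2 to C4. From its premise about C2, it reasoned that path 2 would bring two nucleophilic carbons, C2 and C6, together and that this mismatch should raise its barrier. The forecaster expected that path 1 would have the lower barrier.

Unless something else is named, barriers are counted from the separated molecules and given in electronic energy, in the gas phase, at ωB97M-V/def2-TZVP//B3LYP-D3(BJ)/def2-SVP. As to the two barriers, the blind forecast that path 1 would have the lower barrier does not hold: the barrier in electronic energy above the separated molecules at ωB97M-V/def2-TZVP//B3LYP-D3(BJ)/def2-SVP in the gas phase on path 1, 12.4 kcal/mol, and that on path 2, 11.7 kcal/mol, are about the same.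

I turn to the two transition states. By bond order is meant the Wiberg bond order in the IAO basis, by charge the IAO charge, at B3LYP-D3(BJ)/def2-SVP. The transition state is early in both paths. I take path 1. On average the two forming bonds stand at 27% of their change in bond order at the transition state of path 1. I ask how its two new bonds stand against each other. At the transition state of path 1, C2-C4 and C8-C6 are about equally far along. I take path 2 the same way. On average the two forming bonds stand at 27% of their change in bond order at the transition state of path 2. Now I set the two saddle points side by side on the balance of their new bonds. In the calculation, the synchronicity at the transition state of path 2, 0.87, is smaller than that at the transition state of path 1, 1.00.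

Next comes the gap between the two barriers. The barrier in electronic energy above the separated molecules at ωB97M-V/def2-TZVP//B3LYP-D3(BJ)/def2-SVP in the gas phase of path 2 and that of path 1 lie 0.7 kcal/mol apart, which counts as about the same. Path 2 and path 1 lie too close to name a winner.

I read the charges one atom at a time, starting with the chain. At the end with one hydrogen, the charge on C8 at the transition state of path 2, -0.18 e, is more negative than that at the transition state of path 1, -0.12 e. At the methylene end, the charge on C2 at the transition state of path 2, -0.20 e, is more positive than that at the transition state of path 1, -0.23 e. I move to the two carbons of the former double bond. Path 1 has -0.16 e on C6 at the transition state of path 1 and 0.01 e on C4. Path 2 has -0.20 e on C6 at the transition state of path 2 and 0.05 e on C4.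

I go on to where each path ends, the two closed rings. The reaction energy in electronic energy between the separate, relaxed molecules of the two sides at ωB97M-V/def2-TZVP//B3LYP-D3(BJ)/def2-SVP in the gas phase on path 1, -72.9 kcal/mol, and that on path 2, -72.2 kcal/mol, are about the same. One pair of barrier values remains for me to look at. The barrier in electronic energy above the separated molecules at B3LYP-D3(BJ)/def2-SVP in the gas phase on path 1, 9.6 kcal/mol, and that on path 2, 8.7 kcal/mol, are about the same.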